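One ring, two ways to open it. Take the four-membered ring ketone `C[Si](C)(C)C[C@:1]1(C)[CH:7]=[CH:8][C:4]1=O`. C4 is the carbonyl carbon, C7 and C8 are the two alkene carbons of the ring, and C1 is the fully substituted ring carbon, joined to C7 and C4 and carrying a methyl group and a trimethylsilylmethyl group. The Z-alkene path is drawn as `C[Si](C)(C)C[C@:1]1(C)[CH:7]=[CH:8][C:4]1=O>>C[Si](C)(C)C/[C:1](C)=[CH:7]\[CH:8]=[C:4]=O`, and the E-alkene path as `C[Si](C)(C)C[C@@:1]1(C)[CH:7]=[CH:8][C:4]1=O>>C[Si](C)(C)C/[C:1](C)=[CH:7]/[CH:8]=[C:4]=O`. The two drawings start from mirror images of one ring, with every atom joined alike, but either enantiomer can take either path.

The bond work reads the same in both drawings. C4-C1 breaks, and the ring is gone. C7-C1 rises to a double bond. C8-C7 drops to a single bond. C4-C8 rises to a double bond. The old carbonyl carbon C4 ends up in the middle of a ketene, doubly bound to C8 on one side and to oxygen on the other.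

The difference lies in the groups on C1. C1 carries two different groups, so the alkene between C1 and C7 can come out with either geometry. On the Z-alkene path, the trimethylsilylmethyl group and C8 stand on the same side of that alkene in `C/[C:1](=[CH:7]/[CH:8]=[C:4]=O)C[Si](C)(C)C`. On the E-alkene path, the methyl group and C8 stand on the same side in `C/C(=C\C=C=O)C[Si](C)(C)C`. A chemist looking at these two drawings has a short list of questions. How far along the way from ring to open chain is each transition state? How high is each barrier? Which alkene geometry has the lower one? And how do the two products compare in energy?

Each path is one reaction step with one transition state, so there is one saddle point to inspect on each. The bond orders are of Wiberg's kind, in the IAO basis and the charges are IAO charges, at B3LYP-D3(BJ)/def2-SVP. Placed on the way from ring to open chain, the transition state is central in both paths.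

Now the heights. What follows is electronic energy at ωB97M-V/def2-TZVP on geometries from B3LYP-D3(BJ)/def2-SVP in the gas phase wherever nothing else is named, with each barrier counted from the reactant at its lowest located minimum. For the climb out of the ring, going from the Z-alkene path to the E-alkene path lowers the barrier in electronic energy above the reactant at its lowest located minimum at ωB97M-V/def2-TZVP//B3LYP-D3(BJ)/def2-SVP in the gas phase by 3.7 kcal/mol, from 32.4 kcal/mol to 28.7 kcal/mol. Of the two alkene geometries, the E-alkene path is favoured over the Z-alkene path, of the paths computed.

What sets the two saddle points apart? The natural place to look is the bond being cut and the two carbons at its ends. At these structures, the two paths are about the same in the share of its change in bond order that C4-C1 has made, the charge on C4 and the charge on C1, all at the transition state.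

Next come the ketene products at the end of each path. Between the two alkene geometries, the reaction energy in electronic energy between the reactant and the product, each at its lowest located minimum at ωB97M-V/def2-TZVP//B3LYP-D3(BJ)/def2-SVP in the gas phase on the Z-alkene path, -4.9 kcal/mol, is lower than that on the E-alkene path, -3.2 kcal/mol.

The method behind the optimised structures has its own pair of barriers: the barrier in electronic energy above the reactant at its lowest located minimum at B3LYP-D3(BJ)/def2-SVP in the gas phase on the E-alkene path, 24.9 kcal/mol, is lower than that on the Z-alkene path, 28.9 kcal/mol.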